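On the left of `C/[C:8]([N:5]=[N+:3]=[N-:4])=[N:6]\c1ccc(C#N)cc1>>C[c:8]1[n:5][n:3][n:4][n:6]1-c1ccc(C#N)cc1`, C8 carries three things: a methyl group, an azide chain attached through N5, and a double bond to N6. N6 in turn carries a benzene ring, and that ring has a cyano group para to N6. The azide chain runs from N5 through N3 to N4, with the formal positive charge on the central atom N3 and the formal negative charge on the terminal atom N4. Read along the skeleton, N6, C8, N5, N3 and N4 are five atoms in a row. On the right, the methyl group still stands on C8 and the cyano-bearing ring still stands on N6. The product as drawn contains a five-membered ring of one carbon and four nitrogens.

The step drawn here, read from left to right, is an azide-tetrazole ring closure.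

Comparing the two sides, N6-N4 forms and closes the ring. Bond orders are Wiberg bond orders in the IAO basis and charges are IAO charges. Three other bonds change only in order: by the computed bond orders, C8-N5 goes up, and N6-C8 and N3-N4 go down.

The drawings leave several matters open. Where along the stretch of bond change does the transition state lie? How high does the energy stand there? What does the profile look like between its two ends: is there one stage or are there several? How far has the new bond between N6 and N4 come at given points of the path, and what energy goes with each of them? And where does the product end lie relative to the reactant end?

The energies all rest on one convention: what follows is electronic energy at B3LYP-D3(BJ)/def2-SVP in the gas phase wherever nothing else is named, with each barrier counted from the minimum at the reactant end of the path.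

Starting out from the reactant end, the atoms to look at are N6 and N4, the pair that the ring closure joins. 24% into the stretch of the path in which the bonds change, the electronic energy at B3LYP-D3(BJ)/def2-SVP in the gas phase stands at 14.6 kcal/mol above the minimum at the reactant end of the path; N6-N4 is 2.25 Å long (bond order 0.25).

The next thing to locate is the top of the climb. The transition state lies at 35% of the stretch of the path in which the bonds change, and judged by how far the bond changes have come, the transition state is early. The height of that saddle point in the calculation is a barrier of 15.0 kcal/mol in electronic energy above the minimum at the reactant end of the path at B3LYP-D3(BJ)/def2-SVP in the gas phase. Beside it stands a barrier of 15.7 kcal/mol in electronic energy above the minimum at the reactant end of the path at ωB97M-V/def2-TZVP//B3LYP-D3(BJ)/def2-SVP in the gas phase.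

Now the shape of the profile as a whole. The path runs in one stage.

Beyond the saddle point, attention stays on the new ring bond. N6-N4 is half changed at 59% of the stretch of the path in which the bonds change.

Toward the close of the stretch, the same pair of nitrogens is the one to read again. 98% into the stretch of the path in which the bonds change, the electronic energy at B3LYP-D3(BJ)/def2-SVP in the gas phase stands at 3.8 kcal/mol below the minimum at the reactant end of the path; N6-N4 is 1.44 Å long (bond order 1.10). At 98% of that stretch the path is not yet at its end: the energy there lies 5.6 kcal/mol above the minimum at the product end of the path. The calculation finds a -9.4 kcal/mol reaction energy in electronic energy between the minima at the two ends of the path at B3LYP-D3(BJ)/def2-SVP in the gas phase.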